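`C#C[CH2:8][N:6]1[CH2:1][CH2:7][N:3]([c:5]2nc3c(c[n:9]2)c(=O)c(C(=O)O)cn3CC)[CH2:2][CH2:4]1`

The moving part is the saturated ring of N3, N6 and the carbons C1, C7, C2 and C4, in this molecule: `C#C[CH2:8][N:6]1[CH2:1][CH2:7][N:3]([c:5]2nc3c(c[n:9]2)c(=O)c(C(=O)O)cn3CC)[CH2:2][CH2:4]1`

The ring path runs N6-C1-C7-N3-C2-C4 and back to N6. N3 carries the pyrimidine carbon C5, and N6 carries the propargyl arm through C8. What happens here is a piperazine ring leaving its chair. The far end of the molecule holds a fused ring system with a ketone, a carboxylic acid and an ethyl group on a ring nitrogen. Behind energies and coordinates stands the neural network potential OrbMol v2.

The forecaster began from the chair-to-twist path of cyclohexane and took it to be softened by the nitrogens, whose carbon–nitrogen torsions cost less and whose lone pairs replace axial hydrogens. N3, donating its lone pair into the electron-poor pyrimidine through C5, was judged almost planar, which flattened that end of the ring and prepaid part of the torsion needed to leave the chair. Keeping that conjugation during the motion was thought to add a small penalty, as the ring carbons beside N3 shifted relative to the pyrimidine edge. N6 was taken to stay pyramidal, with the slim propargyl arm at C8 keeping a pseudo-equatorial place and N6 free to invert cheaply if needed. The distant acid, held by its internal hydrogen bond, was treated as a spectator. A transition state of half-chair type was therefore predicted, with a twist-boat product lying somewhat under the cyclohexane value thanks to the flattened N3 and the lone pairs.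

In the chair, C8 on N6 is equatorial. The two minima are a chair and a boat-like form. The total pucker of the ring moves from 0.56 Å through 0.62 Å at the top to 0.73 Å. In the chair the sum of the three bond angles at N6 is about 335°, at the top 334°, in the boat-like form about 340°. The tilt about N3-C5, counted from flat, is about 5° at the top. The zero is the first minimum, with gas-phase electronic energy. The path climbs over a barrier of 7.2 kcal/mol. The path started from a single starting conformer. For the barrier the guess stood at 10.0 kcal/mol, 2.8 kcal/mol too high. The second minimum sits 5.3 kcal/mol above the first. On end minus start the forecaster named 5.2 kcal/mol, which is 0.1 kcal/mol too low. The potential approximates ωB97M-V/def2-TZVPD. The boat-like form faces a barrier of 1.9 kcal/mol for the way back. Other ways out of this chair, and the other chair, were not computed.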